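I start with the bonds in `O=[C:8]=[C:1](Cl)Cl.FC(F)[C:9]#[CH:4]>>O=[C:8]1[C:1](Cl)(Cl)[C:9](C(F)F)=[CH:4]1`. C1-C9 forms. C8-C4 forms. C1-C8 drops to a single bond. C4-C9 goes from a triple bond to a double bond. Nothing comes apart as drawn: each pair of atoms bonded on the left stays bonded on the right. C1 carries two chlorine atoms, C8 carries the oxygen, C9 carries the difluoromethyl group and C4 carries its hydrogen. So C8, C1, C9 and C4 close a four-membered ring, with the carbonyl at C8 and a double bond between C9 and C4. As drawn, from left to right, this step is a [2+2] cycloaddition of a ketene with an alkyne to a cyclobutenone.

Now the structures behind the energies. The saddle point and the minima on both sides were optimised at B3LYP-D3(BJ)/def2-SVP in the gas phase. Every other level here is a single point on those structures. I have three questions. How high is the barrier at the level of the optimisation? What does each single point give for this saddle point? How far does each barrier lie from the one at the level of the optimisation?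

I fix the convention: here the level is B3LYP-D3(BJ)/def2-SVP in the gas phase, energies are told in electronic energy and a barrier is measured from the separated molecules, save where something else is named. I begin at home, where the step has a 14.6 kcal/mol barrier at B3LYP-D3(BJ)/def2-SVP in the gas phase, in electronic energy, above the separated molecules. For the two sides I write down a -58.6 kcal/mol reaction energy at B3LYP-D3(BJ)/def2-SVP in the gas phase, in electronic energy, between the separate, relaxed molecules of the two sides.

I change the basis set next and keep the functional. That takes me to B3LYP-D3(BJ)/6-31G(d). This single point gives a 13.1 kcal/mol barrier at B3LYP-D3(BJ)/6-31G(d)//B3LYP-D3(BJ)/def2-SVP in the gas phase, in electronic energy, above the separated molecules. For the two sides it gives a -60.6 kcal/mol reaction energy at B3LYP-D3(BJ)/6-31G(d)//B3LYP-D3(BJ)/def2-SVP in the gas phase, in electronic energy, between the separate, relaxed molecules of the two sides. I note the shift: from B3LYP-D3(BJ)/def2-SVP to B3LYP-D3(BJ)/6-31G(d)//B3LYP-D3(BJ)/def2-SVP the barrier, counted from the separated molecules, falls by 1.5 kcal/mol; both barriers are in electronic energy in the gas phase.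

Now I change functional and basis set at once. That takes me to ωB97X-D/def2-TZVP. This single point gives a 22.4 kcal/mol barrier at ωB97X-D/def2-TZVP//B3LYP-D3(BJ)/def2-SVP in the gas phase, in electronic energy, above the separated molecules. For the two sides it gives a -55.5 kcal/mol reaction energy at ωB97X-D/def2-TZVP//B3LYP-D3(BJ)/def2-SVP in the gas phase, in electronic energy, between the separate, relaxed molecules of the two sides. I note this shift too: from B3LYP-D3(BJ)/def2-SVP to ωB97X-D/def2-TZVP//B3LYP-D3(BJ)/def2-SVP the barrier, counted from the separated molecules, rises by 7.8 kcal/mol; both barriers are in electronic energy in the gas phase.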